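Notes to self on `O=CCO[CH:4]=[O:8]>>O=CC[O+]=[C-:4][OH:8]`. The forecaster thought at once of a shift of one hydrogen between neighbouring atoms. As drawn, the reactant `O=CCO[CH:4]=[O:8]` has H4 on C4, and the product `O=CC[O+]=[C-:4][OH:8]` has it on O8. Between the two pictures C4-H4 breaks and O8-H4 forms. The aldehyde group sits at the other side of the molecule, with a methylene group and the ester oxygen between it and C4.

How the forecaster got to its barrier. It reasoned that a hydrogen swinging between carbon and oxygen in so small a ring would have poor orbital overlap. The forecaster expected a very high barrier for that reason. It reasoned that the two oxygen atoms on the new carbene carbon would stabilise the product side, and it thought that this should bring the barrier under that of the same shift in the simplest aldehyde. The forecaster argued that zero-point energy would take something off, because the carbon-hydrogen stretch should be gone at the saddle point. It thought that a pure functional with a small basis would give a slightly low value. The remote aldehyde group was expected to matter little.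

On the geometry, the forecaster pictured the hydrogen bridging both atoms, and it expected both distances to be stretched beyond their bonded values. It guessed that the hydrogen would sit closer to oxygen than to carbon. The forecaster reasoned that a strongly uphill reaction should have a product-like saddle point, and with the breaking bond expected to be well elongated it guessed a late transition state.

The saddle point and the energies at B97-D3/def2-mSVP are those of the data set of Grambow, Pattanaik and Green: electronic energies with zero-point energy in the gas phase, each side as the set optimised it. The set checked that the motion of the imaginary mode fits the bonds that change and reports no path followed down from the saddle point. Bond orders (Wiberg, IAO basis) and IAO charges are ours, at B3LYP-D3(BJ)/def2-SVP on the set's geometries, as is any energy named at that level.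

Geometry comes before the energies in these notes. At the saddle point C4, H4 and O8 form a ring of three atoms. For reference, the optimised structures have C4-H4 measuring 1.10 Å in the reactant and O8-H4 measuring 0.98 Å in the product. For the breaking bond the calculation finds C4-H4 measuring 1.26 Å at the transition state. On that distance, the forecast of 1.28 Å for C4-H4 is 0.02 Å longer than the calculated value and counts as a hit. The forming bond comes out as O8-H4 measuring 1.22 Å. The forecast of 1.19 Å for O8-H4 is 0.03 Å shorter than the calculated value and counts as a hit.

Next question: how much bonding does H4 have to each neighbour in this one picture? The bond orders show a C4-H4 bond order of 0.51 and an O8-H4 bond order of 0.35. The carbonyl bond is worth noting too, with a C4-O8 bond order of 1.61. Expressed as shares of the change, C4-H4 stands at 44% of its change in bond order, and O8-H4 stands at 37% of its change in bond order. Averaged, the two forming and breaking bonds have made 41% of their change in bond order on average. The same analysis yields a synchronicity of 0.91 at the transition state. Regarding where the saddle point stands between the two sides, the blind forecast that the transition state would be late does not hold: this is a central transition state.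

Charges, reactant beside saddle point, atom by atom. H4 appears as H4 with a charge of 0.13 e in the reactant and H4 with a charge of 0.36 e at the transition state. The carbon appears as C4 with a charge of 0.40 e in the reactant and C4 with a charge of 0.17 e at the transition state. The oxygen appears as O8 with a charge of -0.42 e in the reactant and O8 with a charge of -0.48 e at the transition state.

Energies to finish. The step has a reaction energy that comes to 48.4 kcal/mol. For the way back the computed figure is a reverse barrier above the product that comes to 27.4 kcal/mol. In the forward direction the data set has a barrier above the reactant that comes to 75.7 kcal/mol. For this height, the blind forecast of 70.0 kcal/mol for the barrier lies 5.7 kcal/mol under the calculated value.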